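Draw the dipole `C=[NH+][CH2-]` and set two terminal alkenes beside it, `C=CC` and `C=CCOC`. As drawn, the dipole is a three-atom chain with a plus charge on its nitrogen and a minus charge on one end carbon. Each alkene has one group on its internal carbon, and its other carbon is a bare methylene end. The labelled reaction for the simpler partner is `[CH2:4]=[NH+:3][CH2-:6].C[CH:1]=[CH2:2]>>C[C@H:1]1[CH2:6][NH:3][CH2:4][CH2:2]1`. C4-C2 forms, C6-C1 forms, and a ring of five atoms closes, giving `C[C@@H:1]1[CH2:2][CH2:4][NH:3][CH2:6]1`. In the drawing, C2-C1 drops to a single bond and C4-N3 drops to a single bond. The other member runs the same way and gives `COC[C@H]1CCNC1`.

In one member the group on C1 is methyl, and in the other it is methoxymethyl, with its oxygen one carbon away from C1. The group that varies sits right on an atom that gains a bond, and C2 carries only hydrogens in both.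

The forecaster reasoned that a methyl group would push electron density into the double bond and work against the dipole. The forecaster reasoned that the ether oxygen would pull density away and leave a slightly better acceptor. A second effect was expected to point the same way, with the oxygen on its flexible tether reaching back toward the nitrogen-hydrogen bond of the dipole for an attractive contact. The forecaster concluded that the methoxymethyl alkene should have the lower barrier. It also guessed a size for the gap.

The level is ωB97M-V/def2-TZVP//B3LYP-D3(BJ)/def2-SVP in the gas phase, the energies are given in electronic energy and a barrier is counted from the separated molecules, unless something else is named. On the direction of the effect, the blind forecast that the methoxymethyl member would have the lower barrier holds: the barrier in electronic energy above the separated molecules at ωB97M-V/def2-TZVP//B3LYP-D3(BJ)/def2-SVP in the gas phase for the methoxymethyl member, -0.3 kcal/mol, is lower than that for the methyl member, 1.5 kcal/mol. The blind forecast of 2.0 kcal/mol for the gap by which the methoxymethyl member would lie below the other, both barriers taken in electronic energy above the separated molecules at ωB97M-V/def2-TZVP//B3LYP-D3(BJ)/def2-SVP in the gas phase, came out 0.2 kcal/mol too large, which counts as a hit. From one member to the other, the barrier in electronic energy above the separated molecules at ωB97M-V/def2-TZVP//B3LYP-D3(BJ)/def2-SVP in the gas phase of the methoxymethyl member lies 1.8 kcal/mol below that of the methyl member.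

Now for the structures at the top of the pass, both taken on the exo path. Bond orders are Wiberg bond orders in the IAO basis, at B3LYP-D3(BJ)/def2-SVP. The group stands on C1. The next bond to ask about is C6-C1. The two members are about the same in the C6-C1 distance, the mean share of their change in bond order that the two forming bonds have made and the synchronicity, all at the transition state.

The bare end of the alkene is C2, and the bond to it is C4-C2. C4-C2 at the transition state of the methyl member, 2.47 Å, is shorter than that bond at the transition state of the methoxymethyl member, 2.51 Å.

Inside each member, the two new bonds can be set against each other. C4-C2 at the transition state of the methyl member, 2.47 Å, and C6-C1, 2.50 Å, are about the same, and at the transition state of the methyl member, C4-C2 and C6-C1 are about equally far along. C4-C2 at the transition state of the methoxymethyl member, 2.51 Å, and C6-C1, 2.52 Å, are about the same, and at the transition state of the methoxymethyl member, C4-C2 and C6-C1 are about equally far along.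

Where along the path does the saddle point stand? The transition state is early in both members.

Each path ends at the saturated ring. The reaction energy in electronic energy between the separate, relaxed molecules of the two sides at ωB97M-V/def2-TZVP//B3LYP-D3(BJ)/def2-SVP in the gas phase for the methoxymethyl member, -73.9 kcal/mol, is lower than that for the methyl member, -72.0 kcal/mol.

The pair of barriers comes back once more, and the barrier in electronic energy above the separated molecules at B3LYP-D3(BJ)/def2-SVP in the gas phase for the methoxymethyl member, -2.6 kcal/mol, is lower than that for the methyl member, -0.7 kcal/mol.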